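Which bonds have to be made and broken, and between which labelled atoms, in `O=c1o[cH:4][c:5](-c2ccccc2)[cH:3][cH:6]1.FC(F)[C:8]#[CH:1]>>O=C1O[C@@H:4]2[C:5](c3ccccc3)=[CH:3][C@H:6]1[CH:1]=[C:8]2C(F)F`? The step drawn here, read from left to right, is a Diels-Alder reaction of a 2-pyrone with an alkyne. Two bonds form: C6-C1 and C4-C8. Each molecule keeps all its atoms, and no bond breaks.

What are the two molecules? The pyrone `O=c1[cH:6][cH:3][c:5](-c2ccccc2)[cH:4]o1` is a six-membered ring of five carbons and one oxygen. From the ring oxygen the ring runs through C4, C5, C3 and C6 to the carbonyl carbon, which closes it back onto the oxygen. The alkyne `[CH:1]#[C:8]C(F)F` is a chain of three carbons with its triple bond between C1 and C8.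

What sits at the reacting atoms? C4 carries one hydrogen and is bonded to the ring oxygen. C6 carries one hydrogen and is bonded to the carbonyl carbon. C1 is the alkyne's terminal carbon, with one hydrogen, and C8 bears the difluoromethyl group. The phenyl group stands on C5, the ring neighbour of C4.

Which bonds change their drawn order? C3-C5 rises to a double bond. C6-C3 drops to a single bond, and C5-C4 drops to a single bond. C1-C8 goes from a triple to a double bond.

What is the product? In `O=C1O[C@@H:4]2[C:5](c3ccccc3)=[CH:3][C@H:6]1[CH:1]=[C:8]2C(F)F`, C4 and C6 are bridgeheads of a bicyclic skeleton. Three bridges of two atoms each link them: the ring oxygen with the carbonyl carbon, C5 with C3, and C8 with C1.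

Every barrier is taken from the separated molecules; the barriers told here are electronic energies, all at B3LYP-D3(BJ)/def2-SVP; no structure was relaxed in a solvent model: each such model acts on the gas-phase geometries as they are. From the gas phase to a conductor-like polarizable continuum model of acetonitrile this step's barrier goes from 13.9 kcal/mol to 14.7 kcal/mol: a change of +0.8 kcal/mol. Among the steps counted for the class, 389 in all, the median of the shifts is +1.3 kcal/mol, and +0.4 kcal/mol to +2.2 kcal/mol is the span of eight in ten; this step, itself counted, lies within that span. When a further step of the class is taken up, add 1.3 kcal/mol to its barrier in the gas phase to estimate the one in the conductor-like model of acetonitrile, plus or minus 0.9 kcal/mol, the span's greatest distance from the median; the margin is on the shift alone, not on how true the continuum model is; at 0.9 kcal/mol the margin is over half of the median's 1.3 kcal/mol: the rule says which way the barrier shifts rather than how far. With this step's own numbers the rule reads 13.9 kcal/mol plus 1.3 kcal/mol, or 15.2 kcal/mol, and the calculation in the conductor-like model of acetonitrile has 14.7 kcal/mol, so that 0.5 kcal/mol lies between the two, inside the margin; the barrier in the gas phase, left as it is, lies 0.8 kcal/mol from the value computed in the conductor-like model of acetonitrile.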